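We begin at the far end of the drawing: `CCc1ccc(N(CC(C)C)S(=O)(=O)c2ccc3c(c2)[C@H](O)C[C@@H:1]([CH:6]2[CH2:5][CH2:8][NH:2][CH2:3][CH2:7]2)O3)cc1`. We put the marker on the ethyl group and walk across its benzene ring to the sulfonamide nitrogen, which also holds an isobutyl chain. From that nitrogen we cross the sulfur to a second benzene ring, fused to a ring that contains an oxygen atom and bears a hydroxyl group. We go on around that ring to C1, the carbon bonded to the ring oxygen, and step from C1 to C6. There we reach the saturated ring C5-C8-N2-C3-C7-C6, with H2 on N2, at the opposite side of the ring from C6. The motion is a piperidine ring passing out of its chair. H2 on N2 is axial and C1 on C6 is equatorial in the starting chair. OrbMol v2 (a neural network potential) provided the energies and coordinates.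

The forecaster took the parent carbocycle as its reference, with that ring's climb to the half-chair and its twist-boat lying above the chair. Swapping a ring methylene for N2 removed some hydrogen eclipsing, as N2 carried a single hydrogen and its carbon-nitrogen torsions were slightly softer, and although the shorter bonds tightened the ring a little, the forecaster took the barrier down slightly. With H2 axial, the marginally less favourable orientation in the gas phase, it placed the starting chair a little above the best chair, which trimmed both the barrier and the end energy. It let the chroman ring on C6 stay pseudo-equatorial in the twist-boat, free of flagpole contact, but charged a small penalty for the torsion around C6 and the mild crowding on the way through the half-chair. It dismissed the distant sulfonamide and aryl groups, and it found no acceptor near N2 for a new hydrogen bond to the twist-boat. It then committed to a barrier a touch under the parent's and an endpoint about level with it.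

Now we turn to the calculation. Gas-phase electronic energy is meant, counted from the starting minimum. The ring makes a climb of 11.0 kcal/mol to the saddle point. The path started from a single starting conformer. Counted from the start, the final form is 4.9 kcal/mol higher. From the top we read off a return barrier of 6.1 kcal/mol. A chair stands at the start and a twist-boat at the end. We trace the ring on the board, atom by atom. At the top the ring's puckering amplitude comes to 0.60 Å; it is 0.55 Å in the chair and 0.81 Å in the twist-boat. The total of the bond angles around N2 goes from about 330° in the chair to 348° at the top and to about 335° in the twist-boat. The potential imitates ωB97M-V in def2-TZVPD. For the barrier the guess stood at 10.2 kcal/mol, 0.8 kcal/mol too low. On the end minus the start the forecaster gave 5.5 kcal/mol, which is 0.6 kcal/mol too high. This is the first leg of a ring inversion; the way on to the other chair was not computed.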